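Let us begin with what the two paths share. On both, you start from the same pair of molecules: the azide `CC[N:8]=[N+:3]=[N-:7]` and the alkyne `CCCC[C:9]#[CH:2]`. Read the labels with me. The azide is a chain of three nitrogens: N8 carries the ethyl group, N3 stands in the middle, and N7 is the terminal atom. In the alkyne, C9 carries the butyl group and C2 carries the hydrogen. What has to happen? Each end of the nitrogen chain must bond to one alkyne carbon, and a five-membered ring of three nitrogens and two carbons closes. Two bonds form on each path, and the former triple bond between C2 and C9 ends up inside the ring.

So where is the fork? It lies in which nitrogen meets which carbon. One path is written out as `CC[N:8]=[N+:3]=[N-:7].CCCC[C:9]#[CH:2]>>CCCC[c:9]1[n:7][n:3][n:8](CC)[cH:2]1`. Here N8 bonds to C2 and N7 bonds to C9, which places the substituted carbon at the terminal nitrogen and gives `CCCCc1cn(CC)nn1`. The rival is written out as `CC[N:8]=[N+:3]=[N-:7].CCCC[C:9]#[CH:2]>>CCCC[c:9]1[n:8](CC)[n:3][n:7][cH:2]1`. Here N8 bonds to C9 and N7 bonds to C2, which places the substituted carbon at the substituted nitrogen and gives `CCCC[c:9]1[cH:2][n:7][n:3][n:8]1CC`. Compare the two rings. In the one product, C2 stands between the atom with the ethyl group and the atom with the butyl group; in the other, those two atoms are direct neighbours. You have the same atoms and the same count of new bonds, yet two different molecules.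

Before we follow them, one definition: by bond order is meant the Wiberg bond order in the IAO basis, at B3LYP-D3(BJ)/def2-SVP. Now you can put the open questions. How long are the new bonds at each transition state? How far has each one come? How high is each barrier? And can the two paths be told apart at all?

Take the substituted carbon at terminal nitrogen path. The reacting atoms form a ring of five atoms at its transition state, and the optimised structure has lengths of 2.18 Å for N8-C2 and 2.20 Å for N7-C9 at the transition state of the substituted carbon at terminal nitrogen path. How far have these two bonds come? N8-C2 stands at 22% of its change in bond order, and N7-C9 stands at 21% of its change in bond order.

Now turn to the substituted carbon at substituted nitrogen path. Its transition state also has a ring of five reacting atoms, and the calculation shows lengths of 2.22 Å for N8-C9 and 2.16 Å for N7-C2 at the transition state of the substituted carbon at substituted nitrogen path. And the progress? N8-C9 stands at 21% of its change in bond order, and N7-C2 stands at 23% of its change in bond order.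

You now have both transition states in view, and the next question is their height. What follows is electronic energy at ωB97M-V/def2-TZVP on geometries from B3LYP-D3(BJ)/def2-SVP in the gas phase, with each barrier counted from the separated molecules, wherever nothing else is named. Set the two paths side by side: the barrier in electronic energy above the separated molecules at ωB97M-V/def2-TZVP//B3LYP-D3(BJ)/def2-SVP in the gas phase on the substituted carbon at substituted nitrogen path, 19.8 kcal/mol, and that on the substituted carbon at terminal nitrogen path, 20.2 kcal/mol, are about the same. How wide is the gap? The barrier in electronic energy above the separated molecules at ωB97M-V/def2-TZVP//B3LYP-D3(BJ)/def2-SVP in the gas phase of the substituted carbon at terminal nitrogen path and that of the substituted carbon at substituted nitrogen path lie 0.4 kcal/mol apart, which counts as about the same. Can you name one path over the other? The substituted carbon at substituted nitrogen path and the substituted carbon at terminal nitrogen path lie too close to name a winner.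

Now look inside each transition state, one question at a time. Are the two new bonds of equal length? N8-C9 at the transition state of the substituted carbon at substituted nitrogen path, 2.22 Å, is longer than N7-C2, 2.16 Å. On the rival path, N8-C2 at the transition state of the substituted carbon at terminal nitrogen path, 2.18 Å, and N7-C9, 2.20 Å, are about the same. What about their progress? N7-C2 and N8-C9 are about equally far along at the transition state of the substituted carbon at substituted nitrogen path. Likewise, at the transition state of the substituted carbon at terminal nitrogen path, N8-C2 and N7-C9 are about equally far along. Where do the transition states stand along the way from the molecules to the ring? The transition state is early in both paths.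

What about the two products, measured against the starting molecules? The reaction energy in electronic energy between the separate, relaxed molecules of the two sides at ωB97M-V/def2-TZVP//B3LYP-D3(BJ)/def2-SVP in the gas phase on the substituted carbon at substituted nitrogen path, -75.0 kcal/mol, and that on the substituted carbon at terminal nitrogen path, -75.0 kcal/mol, are about the same.

Here is one further pair of barriers for you to set beside the first: the barrier in electronic energy above the separated molecules at B3LYP-D3(BJ)/def2-SVP in the gas phase on the substituted carbon at substituted nitrogen path, 14.3 kcal/mol, and that on the substituted carbon at terminal nitrogen path, 14.7 kcal/mol, are about the same.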